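`C=C(CC[C:3](C)=[O:6])C(C)=O.[RuH:4]<-1<-2<-3<-4<-5<-6(<-[c]7([cH]6[c]5(C)[cH]4[c]2(C)[cH]37)C)[O]CC[NH:5]1C`

The hydride H4 and the amine nitrogen N5, which carries H5 and a methyl group, sit next to Ru4, and the partner is a methyl ketone, with C3 bonded to O6 and an enone group at the end of its chain: `C=C(CC[C:3](C)=[O:6])C(C)=O.[RuH:4]<-1<-2<-3<-4<-5<-6(<-[c]7([cH]6[c]5(C)[cH]4[c]2(C)[cH]37)C)[O]CC[NH:5]1C>>C=C(CC[C@H:3](C)[OH:6])C(C)=O.[Ru:4]<-1<-2<-3<-4<-56(<-[cH]7[c]5([cH]4[c]3([cH]1[c]72C)C)C)[N:5](CC[O]6)C`. The step is the reduction of a carbonyl group by a ruthenium hydride and the amine bound beside it. The ligands of Ru4 at the start include mesitylene and an amino alkoxide. The source of geometries and energies is the neural network potential OrbMol v2. As the drawing has it, C3-H4 and O6-H5 form while Ru4-H4 and N5-H5 break. This is a single step of the cycle, from a complex treated as already formed. The two molecules lie together as one complex at the start and at the end. In the end complex the partner is a secondary alcohol, and Ru4 holds N5 as an amido nitrogen beside the mesitylene ring and the alkoxide oxygen.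

The forecaster saw the structures, the type of step, the method and a remark on the start, but no number. The forecaster judged the mesitylene ring a strong, electron-rich donor that pushed density into the Ru4-H4 bond and made that hydride fairly nucleophilic, and it reasoned that H5 was acidic because N5 was bound to the metal. It expected an outer-sphere arrangement, with O6 hydrogen bonded to H5 while C3 sat over H4, and it treated the enone arm as remote and without a direct part. It predicted a concerted but uneven transfer, the hydride moving first and the proton following at perhaps little extra cost. From a hydrogen-bonded start and a preorganised chelate ring, it reasoned that the barrier would be modest and the saddle point early to central, with the Ru4-H4 bond only somewhat stretched and the forming C3-H4 bond still long. For the energy change it weighed the carbonyl turning into an alcohol against the loss of the Ru4-H4 and N5-H5 bonds and judged that these effects nearly cancelled. It then reasoned that amido pi donation and a retained hydrogen bond from the alcohol tipped the balance slightly downhill.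

The calculation gives the geometry of the transition state first. The hydride still bridges metal and carbon at the saddle point, nearer to carbon, while the proton is on the move. At the saddle point C3-H4 reads 1.23 Å, and Ru4-H4 is 1.93 Å at the saddle point. The guess for C3-H4 in the transition structure, 1.60 Å, lay 0.37 Å too long. The guess of 1.75 Å for Ru4-H4 in the transition structure ended up 0.18 Å too short. N5-H5 is 1.17 Å in the transition structure, and O6-H5 comes to 1.33 Å at the saddle point. At the transition state the angle Ru4-H4-C3 comes to 152°, and the angle N5-H5-O6 measures 172° at the saddle point. O6-C3 reads 1.33 Å at the saddle point, and at the transition state Ru4-N5 reads 2.10 Å. No bond lengths are given for the start and the end, as too few were checked. OrbMol v2 was fitted to ωB97M-V/def2-TZVPD; a small network trained at that level on similar steps corrected its electronic energies. Zero-point energy is missing from the electronic energies, while a hydrogen moves in this step. Barriers count from the starting minimum, as gas-phase electronic energy. The first minimum faces a barrier that comes to 17.0 kcal/mol. A single conformer and arrangement of the partners was followed, and a lower one is not ruled out. For the barrier the guess stood at 9.0 kcal/mol, 8.0 kcal/mol too low. Counted from the start, the final form is 5.1 kcal/mol higher. The second minimum sits behind an activation barrier of 11.9 kcal/mol for the way back. On the end minus the start the forecaster gave -2.0 kcal/mol, which is 7.1 kcal/mol too low. The path runs through to the alcohol, and it is less sure that no ion pair, with the hydride alone moved, lies on the way behind a saddle point of its own.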